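Can you walk me through this step, bond by bond?

Start with the drawing: `C[C:3](C)=[O+:8][O-:5].CCC(C)(C)[SH:4]>>CCC(C)(C)[S:4][C:3](C)(C)[O:8][OH:5]`. C3 carries two methyl groups and is double-bonded to O8, which bears a formal positive charge and is joined to O5, the terminal oxygen with a formal negative charge. S4 carries H4 and a carbon bearing two methyl groups and an ethyl group. The step drawn here, read from left to right, is an addition of the S-H bond of a single thiol molecule across a carbonyl oxide, computed in the gas phase. Partner A is `C[C:3](C)=[O+:8][O-:5]`, which bears C3, O5 and O8, and partner B is `CCC(C)(C)[SH:4]`, which bears H4 and S4.

Two bonds form, C3-S4 and O5-H4, and S4-H4 breaks, while C3-O8 drops to a single bond. Does all of this happen in one passage, or does an intermediate lie on the way? And do the two bonds at H4 move in concert?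

A note on terms: the charges are IAO charges and the bond orders are of Wiberg's kind, in the IAO basis, at B3LYP-D3(BJ)/def2-SVP. The path runs in one stage, and along the path O5-H4 and S4-H4 change together.

How long are the bonds at the saddle point? Partner B enters with S4-H4 at 1.37 Å at the reactant end of the path, and the optimised structure has lengths of 2.65 Å for C3-S4 and 1.46 Å for O5-H4 and 1.49 Å for S4-H4 at the transition state. The same structure carries a single imaginary frequency of 476i cm-1. Which bond moves in that mode? O5-H4 makes up 68% of the stretching of the three forming and breaking bonds in the imaginary mode.

How far has each bond come? On average the three forming and breaking bonds stand at 27% of their change in bond order at the transition state, and this is an early transition state. As for the two new bonds, the bond order of C3-S4 at the transition state, 0.26, and that of O5-H4, 0.27, are about the same.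

Energies come next: what follows is free energy (harmonic, 1 M) at ωB97M-V/def2-TZVP on geometries from B3LYP-D3(BJ)/def2-SVP in the gas phase, with each barrier counted from the separated molecules, wherever nothing else is named. What does it cost to bend each partner into shape? The electronic distortion energy of partner B at B3LYP-D3(BJ)/def2-SVP in the gas phase, 6.2 kcal/mol, is smaller than that of partner A, 10.8 kcal/mol. Bringing the bent partners into contact comes with an electronic interaction energy of -23.8 kcal/mol between the two distorted partners at the transition state at B3LYP-D3(BJ)/def2-SVP in the gas phase.

How high is the barrier, then? The calculation gives a barrier that comes to 10.1 kcal/mol above the separated molecules, in free energy (harmonic, 1 M) at ωB97M-V/def2-TZVP//B3LYP-D3(BJ)/def2-SVP in the gas phase. And where does the step end? It ends with a -23.0 kcal/mol reaction energy between the separate, relaxed molecules of the two sides, in free energy (harmonic, 1 M) at ωB97M-V/def2-TZVP//B3LYP-D3(BJ)/def2-SVP in the gas phase.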